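I start from the bonds in `C/[CH:8]=[N:7]/[H].C#[C:4][C:1](C)=O>>C[C:8]#[N:7].C[CH:1]=O.C#[CH:4]`. C1-H8 forms and C4-H7 forms. C8-H8 breaks, N7-H7 breaks, and C1-C4 breaks. C8-N7 is drawn double in `[H]/N=C/C` and triple in `CC#N`.

Now I track the atoms. H8 is on C8 in `[H]/[N:7]=[CH:8]/C` and ends on C1 in `C[CH:1]=O`. H7 is on N7 and ends on C4 in `C#[CH:4]`. Both hydrogens leave `[H]/[N:7]=[CH:8]/C`. C1 and C4 take them, and C1-C4 is the bond between those two atoms. Two molecules go in and three come out. I treat this as one step with one saddle point. At that saddle point the reacting atoms C1, H8, C8, N7, H7 and C4 form a ring of six atoms.

The geometry comes from B3LYP-D3(BJ)/def2-SVP, in the gas phase. The saddle point and the minima on both sides were optimised there. Every other level I take up is a single point on those structures.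

Three questions are open. How high is the barrier at each level? What is the reaction energy at each level? How far does each level shift the barrier from the value at the geometry's own level?

Barriers are counted from the separated molecules; unless something else is named they are given in electronic energy, in the gas phase, at B3LYP-D3(BJ)/def2-SVP.

I begin with the geometry's own level, where the calculation yields a 62.5 kcal/mol barrier in electronic energy above the separated molecules at B3LYP-D3(BJ)/def2-SVP in the gas phase. For the whole step I get a reaction energy of 13.1 kcal/mol in electronic energy between the separate, relaxed molecules of the two sides at B3LYP-D3(BJ)/def2-SVP in the gas phase.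

Next comes the first single point on the same structures. The saddle point now carries a 67.6 kcal/mol barrier in electronic energy above the separated molecules at B3LYP/def2-SVP//B3LYP-D3(BJ)/def2-SVP in the gas phase. The whole step comes to a reaction energy of 10.3 kcal/mol in electronic energy between the separate, relaxed molecules of the two sides at B3LYP/def2-SVP//B3LYP-D3(BJ)/def2-SVP in the gas phase. In electronic energy in the gas phase, the change from B3LYP-D3(BJ)/def2-SVP to B3LYP/def2-SVP//B3LYP-D3(BJ)/def2-SVP raises the barrier, counted from the separated molecules, by 5.1 kcal/mol.

I turn to the second single point on those structures. Here the saddle point carries a 75.1 kcal/mol barrier in electronic energy above the separated molecules at ωB97M-V/def2-TZVP//B3LYP-D3(BJ)/def2-SVP in the gas phase. The whole step comes to a reaction energy of 8.5 kcal/mol in electronic energy between the separate, relaxed molecules of the two sides at ωB97M-V/def2-TZVP//B3LYP-D3(BJ)/def2-SVP in the gas phase. In electronic energy in the gas phase, the change from B3LYP-D3(BJ)/def2-SVP to ωB97M-V/def2-TZVP//B3LYP-D3(BJ)/def2-SVP raises the barrier, counted from the separated molecules, by 12.6 kcal/mol.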